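In `C=C(N)[C:2](=O)[C:4](=[O:1])[NH:7]O>>[O+:1]#[C-:4].C=C(N)[C:2](=O)[NH:7]O` N7-C2 forms, C4-C2 breaks and N7-C4 breaks. The steps of one class all share one pattern of changing bonds between the same elements; in this step a carbon-nitrogen bond forms, a carbon-carbon bond breaks, a carbon-nitrogen bond breaks and a carbon-oxygen double bond becomes a triple bond; the members are steps that start from one molecule, taken from a public data set and computed anew. Membership goes by the changing bonds and by which of them share an atom, not by what else the molecule bears; the largest member has 10 non-hydrogen atoms. The starting material `C=C(N)[C:2](=O)[C:4](=[O:1])[NH:7]O` is a single open chain with no ring, and its reacting end is two carbonyl carbons joined directly to each other. C2 is a ketone carbon: it bears its own oxygen, C4, and an alkene carbon that carries an amino group and a terminal methylene. C4 is an amide carbon: it bears O1 through a double bond, and its other two neighbours are C2 and N7. The amide nitrogen N7 bears one hydrogen and a hydroxyl group. The step splits this one molecule into two, and C4 is the atom that is cut out of the chain, losing both of its bonds to C2 and N7. At the saddle point C2, C4 and N7 form a three-membered ring, with O1 outside it. One product is carbon monoxide `[C-:4]#[O+:1]`, where C4-O1 is a triple bond, drawn with a negative charge on C4 and a positive charge on O1. The other is `C=C(N)[C:2](=O)[NH:7]O`, where the new N7-C2 bond turns C2 into an amide carbon, and N7, still with its hydrogen and hydroxyl group, is now the nitrogen of that amide. In this class one molecule passes through the saddle point; level, geometries and harmonic frequencies: B3LYP-D3(BJ)/def2-SVP; an ideal gas, 298.15 K, 1 atm; barriers count from the minimum at the reactant end of the path. Zero-point energy, thermal enthalpy and entropy all change on the way up; the first two changes, and minus the temperature times the third, make the electronic barrier a free energy of activation. This step's barrier: 64.3 kcal/mol in electronic energy, 62.2 kcal/mol in free energy; the correction is -2.1 kcal/mol. In the 61 steps counted for this class the median correction is -2.4 kcal/mol, four in five from -3.4 kcal/mol to -1.4 kcal/mol; this step's correction lies inside that range. With only the electronic barrier of a further step in hand: take off 2.4 kcal/mol, keep 1.0 kcal/mol as margin; at least four of five counted steps lay inside. For this step the median correction gives 61.9 kcal/mol, the computed barrier 62.2 kcal/mol: a gap of 0.3 kcal/mol, inside the margin.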